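Which bonds have to be made and which have to change in `CS[CH:7]=[C:9]=O.C1C[CH:8]=[CH:2]O1>>CS[C@@H:7]1[C:9](=O)[C@@H:8]2CCO[C@H:2]12`? Two bonds form: C7-C2 and C9-C8. Nothing breaks as drawn. C7-C9 drops to a single bond, and C8-C2 drops to a single bond.

Who are the two reactants? On the left stands `CS[CH:7]=[C:9]=O`, a ketene. You find the methylthio group and one hydrogen on C7, while C9 carries no hydrogen and is double-bonded to both C7 and the oxygen. Beside it stands `[CH:8]1=[CH:2]OCC1`, an enol ether: a five-membered ring with one oxygen and one carbon-carbon double bond. In that ring, C2 is the carbon bonded to the oxygen, and C8 is its neighbour, bonded to a methylene group.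

Now walk round the product, `CS[C@@H:7]1[C:9](=O)[C@@H:8]2CCO[C@H:2]12`. Where does each atom end up? C7 is bonded to sulfur, C9 and C2. C9 is bonded to C7, C8 and the carbonyl oxygen. C8 is bonded to C9, C2 and the methylene group. C2 is bonded to C7, C8 and the ring oxygen. Each of C7, C8 and C2 carries one hydrogen on both sides of the arrow.

How big is the new ring in the product? It has four atoms, one of them a carbonyl carbon, so you are looking at a cyclobutanone. It shares one bond, C8-C2, with the five-membered ring that holds the oxygen. Which way round do the two reactants join? C7-C2 links the carbon bearing sulfur to the carbon bearing oxygen, so the two heteroatoms end up on neighbouring carbons. C9-C8 links the carbonyl carbon to the ring carbon next to the methylene group. The product has three stereocentres as drawn, at C7, C8 and C2.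

No structure was relaxed in a solvent: each number there rests on single points at the gas-phase geometries and is set against the gas phase; energies are electronic, at B3LYP-D3(BJ)/def2-SVP, the barrier counted from the complex of the two partners; 0.5 kcal/mol or less counts as about the same. For this step the calculation gives a barrier of 9.9 kcal/mol in the gas phase. The conductor-like model lowers the barrier by 4.0 kcal/mol in acetonitrile and lowers it by 2.1 kcal/mol in toluene. SMD lowers the barrier by 4.3 kcal/mol in acetonitrile and lowers it by 1.9 kcal/mol in toluene. For each solvent the two continuum models, the conductor-like one and SMD, give barriers within 0.5 kcal/mol of each other. By charge is meant the IAO charge. The labelled atoms are, as drawn, C7 and C9 of the ketene and C8 and C2 of the enol ether: C7-C2 and C9-C8 form between them, C7-C9 drops to a single bond, and C8-C2 drops to a single bond. The labelled atoms bear 0.12 e less charge, whatever its sign, at the transition state than at the reactant end of the path. In every 100 steps computed alike whose labelled atoms bear over 0.10 e less charge, signs aside, at the transition state, acetonitrile in the conductor-like model lowers the barrier in 31, raises it in 33 and leaves it about the same in 36: this step belongs to the 31 with the lower barrier; in SMD acetonitrile lowers this step's barrier.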